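Bonds to sort out in `C[C@@:6]1(c2ccc(Br)cc2)[CH:2]=[CH:1][CH2:8][S:7]1(=O)=O>>C/[C:6](c1ccc(Br)cc1)=[CH:2]/[CH:1]=[CH2:8].O=[S:7]=O`: C6-S7 and C8-S7 break, and no two atoms that were apart on the left end up bonded on the right.

The step drawn here, read from left to right, is a cheletropic loss of sulfur dioxide from a 3-sulfolene to a diene.

Left side: one molecule, a five-membered ring of one sulfur and four carbons, with two oxygens doubly bonded to the sulfur and one carbon-carbon double bond in the ring. In the labels, S7 is the sulfur, and its two ring bonds go to C6 and C8. C6 is a fully substituted carbon bearing a methyl group and a para-bromophenyl group, and it is the one stereocentre in the drawing. C8 is a methylene carbon. C2 and C1 are the two carbons of the ring's double bond, each with one hydrogen.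

Right side: two separate molecules. One is sulfur dioxide, which is S7 with its two oxygens. The other is an open-chain diene, with C6, C2, C1 and C8 in a row. C6-C2 rises to a double bond, C1-C8 rises to a double bond, and C2-C1 drops to a single bond. C8 is now the diene's terminal methylene. C6 is now a double-bond carbon and no longer a stereocentre; the new C6-C2 double bond is drawn with a defined geometry, the methyl group trans to C1 and the para-bromophenyl group cis to it.

Both reaction energies are taken between the separate, relaxed molecules of the two sides, the reactant side's energy being taken off the product side's; in this class one molecule becomes two; geometries, harmonic frequencies and energies are all computed at B3LYP-D3(BJ)/def2-SVP in the gas phase. The correction of this step is -3.6 kcal/mol: its reaction energy is 6.7 kcal/mol in electronic energy and 3.1 kcal/mol with zero-point energy. Every vibration keeps some energy even at absolute zero, its zero-point energy; one molecule ends as two, so some vibrations have turned into free motion, and the product side holds less zero-point energy. Taking every class together, over 8,144 computed steps in which one molecule becomes two, none larger than 24 non-hydrogen atoms, the median of the corrections is -3.8 kcal/mol and four in five fall between -5.0 kcal/mol and -2.4 kcal/mol; where no class is known, take 3.8 kcal/mol off the electronic reaction energy and keep a margin of 1.4 kcal/mol. Within the class, over 493 counted steps, the correction has its median at -3.5 kcal/mol; -3.8 kcal/mol to -3.2 kcal/mol holds four of five; this step lies inside that range. The finer rule puts the reaction energy with zero-point energy of a further step of the class at its electronic reaction energy less 3.5 kcal/mol, margin 0.3 kcal/mol, that range's farthest reach from its median; what the margin covers is the correction's spread, not the error of a reaction energy. Worked on this step, the rule by the count of molecules gives 2.9 kcal/mol; computed: 3.1 kcal/mol; 0.2 kcal/mol apart, inside the count's margin of 1.4 kcal/mol. The class's rule yields 6.7 kcal/mol less 3.5 kcal/mol, that is 3.2 kcal/mol, and leaves 0.1 kcal/mol to the computed 3.1 kcal/mol: inside the class's margin of 0.3 kcal/mol; on this step the class's rule is the closer of the two. This step's electronic reaction energy is better taken from ωB97M-V/def2-TZVP, which on the same geometries gives +14.0 kcal/mol.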